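`CC(=O)[C:6]1=[CH:7][C@:11]2(Cl)[C:9](=O)[O:3][C@H:1]1[CH:5]=[CH:8]2`

The bridge of the reactant is a lactone: C11 carries a chlorine atom and the carbonyl carbon C9, while C1 carries a hydrogen and the ring oxygen O3, which is bonded to C9. C1 also adjoins C6, which bears the acetyl group, and C6 is double-bonded to C7, the neighbour of C11. The remaining double bond joins C5 and C8. The reaction as drawn is `CC(=O)[C:6]1=[CH:7][C@:11]2(Cl)[C:9](=O)[O:3][C@H:1]1[CH:5]=[CH:8]2>>O=[C:9]=[O:3].CC(=O)[c:6]1[cH:1][cH:5][cH:8][c:11](Cl)[cH:7]1`. As drawn, from left to right, this step is a retro-Diels-Alder loss of carbon dioxide from the bicyclic adduct of a 2-pyrone and an alkyne. The bonds C11-C9 and C1-O3 break, C9 and its two oxygen atoms leave as carbon dioxide, and the carbon ring that remains is a benzene ring bearing the acetyl group and the chlorine atom.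

The forecaster reasoned that the new benzene ring and the released carbon dioxide would be two separate gains. From these gains one would expect a step that runs downhill. The forecaster argued that part of the gain from the new ring would already be felt at the transition state. The cost was expected to lie mainly in stretching the two breaking bonds.

For the numbers that follow, barriers are counted from the reactant at its lowest located minimum; unless something else is named they are given in electronic energy, in the gas phase, at ωB97M-V/def2-TZVP//B3LYP-D3(BJ)/def2-SVP. The climb to the saddle point comes out as a 20.2 kcal/mol barrier in electronic energy above the reactant at its lowest located minimum at ωB97M-V/def2-TZVP//B3LYP-D3(BJ)/def2-SVP in the gas phase. The blind forecast of 25.0 kcal/mol for the barrier in electronic energy above the reactant at its lowest located minimum at ωB97M-V/def2-TZVP//B3LYP-D3(BJ)/def2-SVP in the gas phase lies 4.8 kcal/mol over the calculated value.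

The same saddle point can be quoted in other kinds of energy. The next kind brings an 18.5 kcal/mol barrier in electronic energy with zero-point energy above the reactant at its lowest located minimum at ωB97M-V/def2-TZVP//B3LYP-D3(BJ)/def2-SVP in the gas phase. Then comes an 18.6 kcal/mol barrier in enthalpy above the reactant at its lowest located minimum at ωB97M-V/def2-TZVP//B3LYP-D3(BJ)/def2-SVP in the gas phase. The calculation continues with an 18.5 kcal/mol barrier in free energy (harmonic, 1 atm) above the reactant at its lowest located minimum at ωB97M-V/def2-TZVP//B3LYP-D3(BJ)/def2-SVP in the gas phase. The treatment of low modes after Grimme places each vibration's entropy between that of a harmonic oscillator and that of a free rotor, the softer vibration standing closer to the rotor, while zero-point energy and enthalpy stay harmonic. That treatment, with a change of standard state, yields an 18.5 kcal/mol barrier in free energy (low modes after Grimme, 1 M) above the reactant at its lowest located minimum at ωB97M-V/def2-TZVP//B3LYP-D3(BJ)/def2-SVP in the gas phase.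

The geometries now stay fixed while the electronic method changes. The barrier in electronic energy above the reactant at its lowest located minimum in the gas phase, always with the saddle point and the minima on both sides as optimised at B3LYP-D3(BJ)/def2-SVP, comes to 15.6 kcal/mol at B3LYP-D3(BJ)/def2-SVP, 15.2 kcal/mol at B3LYP/6-31G(d), 20.9 kcal/mol at M06-2X/6-31G(d), 17.9 kcal/mol at PBE0-D3(BJ)/def2-TZVP and 20.2 kcal/mol at ωB97M-V/def2-TZVP.

Continuum solvent comes last. Going from the gas phase to the SMD (solvation model based on density) continuum model of acetonitrile at B3LYP-D3(BJ)/def2-SVP, in electronic energy, moves the barrier, counted from the reactant at its lowest located minimum, by 0.7 kcal/mol, which counts as about the same.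

What remains is where the step leads. The path has a -53.0 kcal/mol reaction energy in electronic energy between the minima at the two ends of the path at ωB97M-V/def2-TZVP//B3LYP-D3(BJ)/def2-SVP in the gas phase. The blind forecast of -42.0 kcal/mol for the reaction energy in electronic energy between the separate, relaxed molecules of the two sides at ωB97M-V/def2-TZVP//B3LYP-D3(BJ)/def2-SVP in the gas phase lies 4.8 kcal/mol over the calculated value.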